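What barrier and what transition state does the step `C[N:4]([SiH3:1])[C:8](C1CC1)=[O:2]>>C/[N:4]=[C:8](\C1CC1)[O:2][SiH3:1]` have?

On seeing the structures the forecaster pictured silicon bonded in part to both N4 and O2 at the transition state. As drawn, from left to right, this step is a 1,3-shift of a silyl group from nitrogen to oxygen.

The drawing fixes the atoms involved. A methyl group stands on N4, a cyclopropyl group stands on C8, and the silyl group carries only hydrogens besides the bond to its heteroatom. In the reactant Si1 is attached to N4, and C8 carries a double bond to O2. In the product Si1 is attached to O2, and C8 carries a double bond to N4. The Si1-O2 bond forms and the Si1-N4 bond breaks. N4-C8 rises to a double bond and C8-O2 drops to a single bond.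

The forecaster reasoned that silicon would tolerate a hypervalent arrangement well. The forecaster argued that the long bonds of silicon should ease the shift. It judged that the shift would be a smooth event with no dissociation into ions. The methyl group on N4 was thought to make O2 a good nucleophile for silicon. The cyclopropyl group was thought to give mild help by stabilising partial positive character on C8. The forecaster expected the silyl group to reach O2 freely, with nothing on it to impede the approach. It reasoned that bond breaking and bond forming would be well coupled. It also assumed that the two ends of the step would lie close in energy. It concluded that the transition state should be central. It expected Si1-N4 to be stretched at the transition state and Si1-O2 to remain longer than in the product. It guessed a figure for each of these lengths, and it guessed a figure for the barrier in free energy as well.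

Now the calculation. The path runs in one stage. The optimised structures have Si1-N4 measuring 1.79 Å at the reactant end of the path and Si1-N4 measuring 2.02 Å at the transition state. The forecast of 2.05 Å for Si1-N4 was 0.03 Å too long, which counts as a hit. On the oxygen side, the computed geometry has Si1-O2 measuring 1.72 Å at the product end of the path and Si1-O2 measuring 1.92 Å at the transition state. Turning to that length, the forecast of 1.95 Å for Si1-O2 was 0.03 Å too long, which counts as a hit.

How far has each bond come? Bond orders are Wiberg bond orders in the IAO basis and charges are IAO charges, at B3LYP-D3(BJ)/def2-SVP. The two bonds drawn as forming and breaking show Si1-O2 with a bond order of 0.46 at the transition state and Si1-N4 with a bond order of 0.47. The two bonds of the amide unit show N4-C8 with a bond order of 1.53 and C8-O2 with a bond order of 1.26. Across the climb, the calculation assigns Si1 with a charge of 0.75 e at the reactant end of the path and Si1 with a charge of 0.78 e at the transition state. The heteroatoms carry N4 with a charge of -0.43 e at the reactant end of the path and N4 with a charge of -0.35 e at the transition state on one side, and O2 with a charge of -0.51 e at the reactant end of the path and O2 with a charge of -0.55 e at the transition state on the other. Si1-O2 stands at 60% of its change in bond order, and Si1-N4 stands at 47% of its change in bond order. On average the two forming and breaking bonds stand at 53% of their change in bond order, and the calculation adds a synchronicity of 0.88 at the transition state. The blind forecast that the transition state would be central holds: this is a central transition state.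

The energies remain. Unless something else is named, an energy here is a free energy (low modes after Grimme, 1 atm) at B3LYP-D3(BJ)/def2-TZVP on geometries from B3LYP-D3(BJ)/def2-SVP in the gas phase, and a barrier is counted from the minimum at the reactant end of the path. The step carries a reaction energy of 4.0 kcal/mol in free energy (low modes after Grimme, 1 atm) between the minima at the two ends of the path at B3LYP-D3(BJ)/def2-TZVP//B3LYP-D3(BJ)/def2-SVP in the gas phase. At this level these two minima lie further apart in energy than the forecaster assumed.

What does a continuum medium do to the climb? Going from the gas phase to the SMD (solvation model based on density) continuum model of acetonitrile at B3LYP-D3(BJ)/def2-SVP, in electronic energy, moves the barrier, counted from the reactant at its lowest located minimum, by 0.5 kcal/mol, which counts as about the same. Going from the gas phase to the SMD (solvation model based on density) continuum model of toluene at B3LYP-D3(BJ)/def2-SVP, in electronic energy, moves the barrier, counted from the reactant at its lowest located minimum, by 0.2 kcal/mol, which counts as about the same.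

Now the height of the barrier across the methods. The barrier in free energy (low modes after Grimme, 1 atm) above the minimum at the reactant end of the path in the gas phase, always with the saddle point and the minima on both sides as optimised at B3LYP-D3(BJ)/def2-SVP, comes to 12.7 kcal/mol at B3LYP-D3(BJ)/def2-SVP, 11.4 kcal/mol at M06-2X/6-31G(d), 11.2 kcal/mol at PBE0-D3(BJ)/def2-SVP, 10.6 kcal/mol at ωB97M-V/def2-TZVP and 11.9 kcal/mol at B3LYP-D3(BJ)/def2-TZVP. The blind forecast of 23.0 kcal/mol for the barrier in free energy (low modes after Grimme, 1 atm) above the minimum at the reactant end of the path at B3LYP-D3(BJ)/def2-TZVP//B3LYP-D3(BJ)/def2-SVP in the gas phase was 11.1 kcal/mol too high.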